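Which bonds between labelled atoms have to be made, and which have to go, in `Br[C:9]#[N+:7][O-:3].C[C:1](C)=[CH:6]C=O>>C[C:1]1(C)[C:9](Br)=[N:7][O:3][C@H:6]1C=O`?

As drawn, from left to right, this step is a 1,3-dipolar cycloaddition of a nitrile oxide to an alkene.

Two bonds form: C9-C1 and O3-C6. No pair of bonded atoms comes apart. What goes is multiple bonding: C1-C6 drops to a single bond, and C9-N7, drawn triple on the left, is drawn double on the right.

What are the two molecules on the left? The nitrile oxide is `[O-:3][N+:7]#[C:9]Br`: a bromine atom on C9, C9 triply bonded to N7, and N7 bonded to O3. It carries a formal plus charge on N7 and a formal minus charge on O3. The alkene is `C[C:1](C)=[CH:6]C=O`: C1 carries two methyl groups, and C6 carries one hydrogen and the formyl group.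

What stands on the right? One uncharged molecule, `C[C:1]1(C)[C:9](Br)=[N:7][O:3][C@H:6]1C=O`, with a five-membered ring that runs C1, C9, N7, O3, C6.

Which end meets which? The bromine-bearing C9 bonds to the carbon with the two methyl groups, and O3 bonds to the carbon with the formyl group. C6 is a stereocentre, drawn with one configuration.

The two levels differ in how the energy is computed, not in the structures: the geometries are those of B3LYP-D3(BJ)/def2-SVP; a reaction energy is the difference between the separate, relaxed molecules of the two sides; the comparison is of electronic energies in the gas phase.

From B3LYP-D3(BJ)/def2-SVP to B3LYP-D3(BJ)/def2-TZVP this step's reaction energy goes from -43.3 kcal/mol to -40.8 kcal/mol, a shift of +2.5 kcal/mol.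

Over 1,539 counted steps of this class, the shift has a median of +4.4 kcal/mol, eight of ten from +3.3 kcal/mol to +5.6 kcal/mol; this step is among those counted and lies under that span.

For a further step of this class, the estimate of the reaction energy at B3LYP-D3(BJ)/def2-TZVP is the value at B3LYP-D3(BJ)/def2-SVP plus 4.4 kcal/mol, usually to within 1.2 kcal/mol, that span's farthest reach from its median; that margin is on the change of level alone.

For this step the rule yields -43.3 kcal/mol plus 4.4 kcal/mol, that is -38.9 kcal/mol; at B3LYP-D3(BJ)/def2-TZVP the calculation gives -40.8 kcal/mol; the difference, 1.9 kcal/mol, is outside the margin.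

How often such an estimate holds was counted on some computed cases of the class; for further cases it may hold less often.

With the geometries unchanged, a better level, ωB97M-V/def2-TZVP, gives this step a reaction energy of -53.5 kcal/mol.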